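In `[CH3:4][OH:3].C[C@H](Br)[CH:9]=[O:2]>>[CH2:4]=[O:3].C[C@H](Br)[CH2:9][OH:2]`, two bonds have to form, H4-C9 and H3-O2, and two have to break, H4-C4 and O3-H3. C4-O3 rises to a double bond in `C=O`, and C9-O2 drops to a single bond in `C[C@H](Br)[CH2:9][OH:2]`. The carbon that bears the bromine stands next to C9 and keeps its drawn bonds. As drawn, from left to right, this step is an uncatalysed transfer of two hydrogens from an alcohol to a carbonyl group.

How high is the saddle point of this exchange, and is that height one number or several? Unless something else is named, an energy here is an electronic energy at ωB97M-V/def2-TZVP on geometries from B3LYP-D3(BJ)/def2-SVP in the gas phase, and a barrier is counted from the separated molecules. For the transfer of H4 and H3 the calculation finds a barrier of 29.0 kcal/mol in electronic energy above the separated molecules at ωB97M-V/def2-TZVP//B3LYP-D3(BJ)/def2-SVP in the gas phase.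

What happens once the molecules have their zero-point energy? The step now shows a barrier of 26.8 kcal/mol in electronic energy with zero-point energy above the separated molecules at ωB97M-V/def2-TZVP//B3LYP-D3(BJ)/def2-SVP in the gas phase. And what happens with enthalpy? The same saddle point comes out with a barrier of 25.6 kcal/mol in enthalpy above the separated molecules at ωB97M-V/def2-TZVP//B3LYP-D3(BJ)/def2-SVP in the gas phase.

The free energy of activation is the difference in Gibbs energy between the transition state and its starting point, the quantity that enters the rate constant of transition state theory. Where does this step stand on that scale? The calculation puts it at a barrier of 38.5 kcal/mol in free energy (harmonic, 1 atm) above the separated molecules at ωB97M-V/def2-TZVP//B3LYP-D3(BJ)/def2-SVP in the gas phase.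

How much hangs on the treatment of the low modes? With that treatment the step has a barrier of 38.9 kcal/mol in free energy (low modes after Grimme, 1 atm) above the separated molecules at ωB97M-V/def2-TZVP//B3LYP-D3(BJ)/def2-SVP in the gas phase. And how much hangs on the standard state? A change of standard state alone brings a barrier of 36.6 kcal/mol in free energy (harmonic, 1 M) above the separated molecules at ωB97M-V/def2-TZVP//B3LYP-D3(BJ)/def2-SVP in the gas phase. With both changes in place, the step carries a barrier of 37.0 kcal/mol in free energy (low modes after Grimme, 1 M) above the separated molecules at ωB97M-V/def2-TZVP//B3LYP-D3(BJ)/def2-SVP in the gas phase.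

From where is all this counted? Every barrier so far starts from the separated molecules. The two partners also form a complex, and that minimum is a starting point of its own. On that zero the step shows a barrier of 35.7 kcal/mol in electronic energy above the complex of the two partners at ωB97M-V/def2-TZVP//B3LYP-D3(BJ)/def2-SVP in the gas phase. The free energy just reached then appears as a barrier of 33.2 kcal/mol in free energy (low modes after Grimme, 1 M) above the complex of the two partners at ωB97M-V/def2-TZVP//B3LYP-D3(BJ)/def2-SVP in the gas phase.

Where does the step lead? The path has a 3.2 kcal/mol reaction energy in electronic energy between the minima at the two ends of the path at ωB97M-V/def2-TZVP//B3LYP-D3(BJ)/def2-SVP in the gas phase. The calculation also finds a 4.8 kcal/mol reaction energy in electronic energy between the minima at the two ends of the path at B3LYP-D3(BJ)/def2-SVP in the gas phase.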